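Which groups sit on the reacting atoms of `C[C:7]1=[C:11](C(F)(F)F)[C@H:5]2[O:3][C:4](=O)[C@:8]1(Cl)[CH:10]=[CH:9]2>>O=[C:4]=[O:3].C[c:7]1[c:8](Cl)[cH:10][cH:9][cH:5][c:11]1C(F)(F)F`?

As drawn, from left to right, this step is a retro-Diels-Alder loss of carbon dioxide from the bicyclic adduct of a 2-pyrone and an alkyne.

The two bonds that break end at C8 and C5, the bridgehead carbons of `C[C:7]1=[C:11](C(F)(F)F)[C@@H:5]2[CH:9]=[CH:10][C@@:8]1(Cl)[C:4](=O)[O:3]2`. C8 carries a chlorine atom and C5 a hydrogen atom. Next to C8 stands C7, which bears a methyl group; next to C5 stands C11, which bears a trifluoromethyl group. C7 and C11 share the double bond of one two-carbon bridge. C10 and C9, each with one hydrogen atom, share the double bond of the second bridge.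

What joins the bridgeheads through the third bridge? C8 is bonded to the carbonyl carbon C4, and C4 is bonded to O3, which is bonded to C5. Every ring of the drawn bicycle has six atoms.

Which bonds change? C8-C4 and C5-O3 break, and the bridge of C4 and O3 becomes `O=[C:4]=[O:3]`, in which O3-C4 rises to a double bond.

What is new in the carbon skeleton? C7, C8, C10, C9, C5 and C11 now make up the benzene ring of `C[c:7]1[c:8](Cl)[cH:10][cH:9][cH:5][c:11]1C(F)(F)F`. C8-C10, C8-C7, C9-C5 and C5-C11 gain double-bond character, while C10-C9 and C7-C11, double as drawn, become bonds of that ring. In the ring, C8 bears the chlorine atom and C5 its hydrogen atom.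

One level throughout, B3LYP-D3(BJ)/def2-SVP, gas phase, geometries and harmonic frequencies included; in this class one molecule passes through the saddle point; each barrier is taken from the reactant at its lowest located minimum. A barrier with zero-point energy is the electronic barrier plus the change in the energy that vibrations retain at absolute zero. This step's barrier is 14.0 kcal/mol in electronic energy and 12.3 kcal/mol with zero-point energy: a correction of -1.7 kcal/mol. Four in five of 356 counted steps of the class show a correction from -1.9 kcal/mol to -1.5 kcal/mol, median -1.7 kcal/mol; this step's correction lies inside that range. To estimate a further step of this class, take 1.7 kcal/mol off its electronic barrier and expect to be within 0.2 kcal/mol, as for at least four in five counted steps. 14.0 kcal/mol less 1.7 kcal/mol leaves 12.3 kcal/mol; computed: 12.3 kcal/mol; the gap, 0.0 kcal/mol, lies inside the margin.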